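`c1ccc([C:9]#[N+:6][S-:1])cc1.C1COC(C[C:2]#[CH:8])O1>>c1ccc(-[c:9]2[n:6][s:1][cH:8][c:2]2CC2OCCO2)cc1`

`c1ccc([C:9]#[N+:6][S-:1])cc1.COC(=O)CC[C:2]#[CH:8]>>COC(=O)CC[c:2]1[c:9](-c2ccccc2)[n:6][s:1][cH:8]1`

Read from left to right, both reactions drawn here are of one class: each is a 1,3-dipolar cycloaddition of a nitrile sulfide to an alkyne.

What stays the same in the 1,3-dioxolan-2-yl member and the (methoxycarbonyl)methyl member is the nitrile sulfide, benzonitrile sulfide, and the working end of the alkyne. In the nitrile sulfide a phenyl ring sits on C9, C9 is triple-bonded to N6, and N6 carries S1, drawn with a positive charge on N6 and a negative charge on S1. The alkyne is terminal: C8 carries a hydrogen, and C2 carries a methylene carbon. Two bonds form, C9-C2 and S1-C8, and no bond breaks in the drawing. C9-N6 and C2-C8 are drawn as triple bonds in the reactants and as ring bonds in the product. The new ring has five atoms: S1, N6, C9, C2 and C8. The one change is the group on that methylene carbon. In the 1,3-dioxolan-2-yl member it is a saturated five-membered ring with two oxygens, joined through the carbon between them. In the (methoxycarbonyl)methyl member it is a second methylene carbon bearing a methyl ester group. Either way the changed group sits one carbon away from C2, on no reacting atom. Each product is an isothiazole with the phenyl ring on C9, a hydrogen on C8 and the side chain on C2.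

No structure is optimised anew for the other kind of energy: geometries and harmonic frequencies are those of B3LYP-D3(BJ)/def2-SVP; a barrier means, for both members, the height above the separated molecules; which barrier is the lower is said only for gaps over 1.0 kcal/mol; the barriers are given at B3LYP-D3(BJ)/def2-SVP, in the gas phase, all of them; for the free energies every molecule counts as an ideal gas at 1 atm and 298.15 K; at the saddle point the two molecules move as one: of two molecules' translation and rotation only one molecule's is left, and the free energy counts that loss where the electronic energy does not.

In electronic energy the calculation gives 6.0 kcal/mol for the 1,3-dioxolan-2-yl member and 7.3 kcal/mol for the (methoxycarbonyl)methyl member: the 1,3-dioxolan-2-yl member has the lower barrier, by 1.3 kcal/mol.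

The 1,3-dioxolan-2-yl member comes to a barrier of 19.6 kcal/mol in free energy, the (methoxycarbonyl)methyl member to one of 21.6 kcal/mol: the 1,3-dioxolan-2-yl member has the lower barrier, by 2.0 kcal/mol.

Going from electronic energy to free energy, the barrier of the 1,3-dioxolan-2-yl member moves by +13.6 kcal/mol, that of the (methoxycarbonyl)methyl member by +14.3 kcal/mol: the gap (the (methoxycarbonyl)methyl member's barrier less the 1,3-dioxolan-2-yl member's) goes from +1.3 kcal/mol to +2.0 kcal/mol and so moves by 0.7 kcal/mol.

Across 343 counted pairs of 273 reactions in this class, a gap moves by 0.4 kcal/mol in the median where a barrier moves by 11.8 kcal/mol (sizes alone), and by 1.0 kcal/mol or less in eight pairs of ten; counted over the 116 pairs whose gap is called in electronic energy: the same order in free energy in 84, the other order in none, too close to call in 32; this pair is among those counted.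

When a further pair of the class is taken up, take the gap in electronic energy as the estimate of the gap in free energy, usually to within 1.0 kcal/mol; a barrier by itself moves by 11.8 kcal/mol in the median, at least twice as far as a gap (0.4 kcal/mol); these numbers leave aside how near the harmonic treatment comes to the truth.

This pair's gap moves by 0.7 kcal/mol, within the allowance of 1.0 kcal/mol; the pair's order holds: the 1,3-dioxolan-2-yl member has the lower barrier in electronic energy and in free energy.

How often such an estimate holds was counted on some computed cases of the class; for further cases it may hold less often.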